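`C=C/[CH:8]=[N+:9](\C)[CH2-:2].COC[C:7]#[CH:4]`

Two new bonds have to be made in this reaction, C8-C7 and C2-C4, and the drawing shows where they go: `C=C/[CH:8]=[N+:9](\C)[CH2-:2].COC[C:7]#[CH:4]>>C=C[C@H:8]1[N:9](C)[CH2:2][CH:4]=[C:7]1COC`. The step drawn here, read from left to right, is a 1,3-dipolar cycloaddition of an azomethine ylide to an alkyne.

Taking the left side apart, the ylide `C=C/[CH:8]=[N+:9](\C)[CH2-:2]` carries a formal plus charge on N9 and a formal minus charge on C2, with C8 joined to N9 by a double bond. C8 also holds a vinyl group, and N9 holds a methyl group. The alkyne `COC[C:7]#[CH:4]` has its triple bond between C7 and C4, with C4 keeping its hydrogen and C7 holding the methoxymethyl group. So C2, the carbon with the minus charge, has to meet C4, and C8 has to meet C7, the carbon with the side chain.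

On the right, `C=C[C@@H:8]1[C:7](COC)=[CH:4][CH2:2][N:9]1C` has a five-membered ring with one nitrogen in it. Walking round that ring gives N9, C2, C4, C7, C8 and back to N9. C8-N9 drops to a single bond, and C7-C4, drawn triple on the left, stands as a double bond in the ring. The formal charges on N9 and C2 are gone from the drawing. C8 is a stereocentre as drawn, with its vinyl group still attached.

For anyone planning to build this ring, three things stay open: the place of the transition state, its height, and how far the forming bonds have come there.

Barriers are counted from the complex of the two partners; unless something else is named they are given in electronic energy, in the gas phase, at B3LYP-D3(BJ)/def2-SVP. In what comes, by bond order is meant the Wiberg bond order in the IAO basis, by charge the IAO charge. The pairs to watch are C8 with C7 and C2 with C4, and the point at 2% of the stretch of the path in which the bonds change has an electronic energy at B3LYP-D3(BJ)/def2-SVP in the gas phase of 1.6 kcal/mol above the complex of the two partners, with 2.81 Å for C8-C7 (bond order 0.07), 2.68 Å for C2-C4 (0.10).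

Where does the transition state lie? The transition state lies at 21% of the stretch of the path in which the bonds change.

How high is it? The calculation has a 3.1 kcal/mol barrier in electronic energy above the complex of the two partners at B3LYP-D3(BJ)/def2-SVP in the gas phase. Next to it stands a 4.1 kcal/mol barrier in electronic energy above the complex of the two partners at ωB97M-V/def2-TZVP//B3LYP-D3(BJ)/def2-SVP in the gas phase.

How far have the two forming bonds come at that point? Early or late is judged here by the bond orders: on average the two forming bonds have come 18% of their way at the transition state (early under 40%, late over 60%), which makes it early; the place on the way, in per cent of the stretch, is a second measure. The path has a single stage.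

Back at C8 and C7, and at C2 and C4, the point at 99% of the stretch of the path in which the bonds change has an electronic energy at B3LYP-D3(BJ)/def2-SVP in the gas phase of 54.1 kcal/mol below the complex of the two partners, with 1.62 Å for C8-C7 (bond order 0.91), 1.54 Å for C2-C4 (0.99). The point at 99% of that stretch is not the path's end: its energy stands 16.9 kcal/mol above the minimum at the product end of the path. The calculation finds a -71.0 kcal/mol reaction energy in electronic energy between the minima at the two ends of the path at B3LYP-D3(BJ)/def2-SVP in the gas phase.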